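Student: Which bonds change in `N/[C:6]([O:9][CH:4]=O)=[CH:5]\O>>N[C:6](=[O:9])[C@H:5](O)[CH:4]=O`, and what margin do I keep on a further step of the same sort?

Tutor: Start with the reactant as drawn. C6 bears an amino group and O9, and it is double-bonded to C5, which bears a hydroxyl group and one hydrogen. O9 links C6 to C4, the carbon of a formyl group, and this makes the molecule a formate ester of an enol. Sorted by what happens to the bonds, this step stands with steps that start from one molecule, from a public data set, recomputed at one level, in which likewise a carbon-carbon bond forms, a carbon-oxygen bond breaks, a carbon-oxygen single bond becomes a double bond and a carbon-carbon double bond becomes a single bond. The class takes in which changing bonds share an atom and leaves out all else in a structure; in size the members go up to 10 non-hydrogen atoms.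

In this step the reacting atoms are C4, C5, C6 and O9. C4 is the atom that changes partners: C4-O9 breaks and C4-C5 forms. At C6, C6-O9 rises to a double bond and C6-C5 drops to a single bond. Each of the four atoms stands in two of the changing bonds: O9 in C4-O9 and C6-O9, C5 in C4-C5 and C6-C5, and at the saddle point the reacting atoms form a ring of four atoms. New in the product is the carbon-carbon bond to the formyl group and the carbonyl group at C6. O9 is now the carbonyl oxygen of an amide, and C5, a stereocentre as drawn, bears the formyl group, the hydroxyl group, one hydrogen and the amide carbon C6.

In this class one molecule passes through the saddle point; its barriers here are measured from the minimum at the reactant end of the path, at B3LYP-D3(BJ)/def2-SVP, on that level's own geometries and harmonic frequencies, the gas ideal at 1 atm, 298.15 K. The Gibbs free energy of activation is the electronic barrier plus the changes in zero-point energy and thermal enthalpy, plus the entropy term, which is minus the temperature times the change in entropy. A correction of -1.4 kcal/mol leads from this step's barrier of 35.1 kcal/mol in electronic energy to 33.7 kcal/mol in free energy. 79 of this class's steps give a median correction of -1.8 kcal/mol; their middle four fifths span -3.5 kcal/mol to -0.3 kcal/mol; the step told here lies inside that range. To estimate a further step of this class, take 1.8 kcal/mol off its electronic barrier and expect to be within 1.7 kcal/mol, as for at least four in five counted steps. Here: 33.3 kcal/mol with the median correction, 33.7 kcal/mol by the calculation: 0.4 kcal/mol apart, inside the margin.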